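`C[N:3]([CH:7]=[CH2:9])[N:5](N)[CH3:6]`

I start with the ring. At the saddle point six reacting atoms close it: H6, C6, N5, N3, C7, C9. I trace it on the reactant `C[N:3]([CH:7]=[CH2:9])[N:5](N)[CH3:6]`. C6 is a methyl carbon on N5 and carries H6. N5 is bonded to N3. N3 carries the vinyl group, C7 and then the methylene end C9. I go round the ring bond by bond. C9-H6 forms. C6-H6 breaks. N5-N3 breaks, and the molecule comes apart there. C6-N5 rises to a double bond. C7-N3 rises to a double bond. C9-C7 drops to a single bond. That leaves two fragments: `[CH3:9]/[CH:7]=[N:3]\C`, which now holds the former H6 on C9, and `C=NN`. The whole step is `C[N:3]([CH:7]=[CH2:9])[N:5](N)[CH3:6]>>C/[N:3]=[CH:7]\[CH3:9].N[N:5]=[CH2:6]`.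

Now I need energies, and I fix the convention: unless something else is named, an energy here is an electronic energy at B3LYP-D3(BJ)/def2-SVP in the gas phase, and a barrier is counted from the minimum at the reactant end of the path. The saddle point and the minima on both sides were optimised at that level. Every other level is a single point on those geometries.

My questions are plain. How high is the barrier at the level of the geometries? What does each of the other two levels give for the same saddle point? How many kcal/mol lie between their barriers?

I take the barriers in one go, and the barrier in electronic energy above the minimum at the reactant end of the path in the gas phase, always with the saddle point and the minima on both sides as optimised at B3LYP-D3(BJ)/def2-SVP, comes to 34.5 kcal/mol at B3LYP-D3(BJ)/def2-SVP, 35.7 kcal/mol at B3LYP/def2-SVP and 43.5 kcal/mol at M06-2X/def2-TZVP.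

Next the reaction energies. For the geometry's own level I note a reaction energy of -14.2 kcal/mol in electronic energy between the minima at the two ends of the path at B3LYP-D3(BJ)/def2-SVP in the gas phase. The calculation then gives a reaction energy of -17.2 kcal/mol in electronic energy between the minima at the two ends of the path at B3LYP/def2-SVP//B3LYP-D3(BJ)/def2-SVP in the gas phase. The third level yields a reaction energy of -11.6 kcal/mol in electronic energy between the minima at the two ends of the path at M06-2X/def2-TZVP//B3LYP-D3(BJ)/def2-SVP in the gas phase.

Now the shifts against the geometry's own level, in the same order. Going from B3LYP-D3(BJ)/def2-SVP to B3LYP/def2-SVP//B3LYP-D3(BJ)/def2-SVP, in electronic energy in the gas phase, raises the barrier, counted from the minimum at the reactant end of the path, by 1.2 kcal/mol. Going from B3LYP-D3(BJ)/def2-SVP to M06-2X/def2-TZVP//B3LYP-D3(BJ)/def2-SVP, in electronic energy in the gas phase, raises the barrier, counted from the minimum at the reactant end of the path, by 9.0 kcal/mol.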